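Look at the drawing with me: `N(c1c2cc(NC(=O)/C=C/c3ccccc3)sc2ncn1)c1cccc(c1)[C:3]#[CH:8].[N:2](=[N+:1]=[N-:7])C1CCCCC1>>c12c(c(Nc3cc(-[c:3]4[cH:8][n:2](C5CCCCC5)[n:1][n:7]4)ccc3)ncn1)cc(s2)NC(/C=C/c1ccccc1)=O`. What sits on the reacting atoms? On the substrate, C3 carries the aryl ring and C8 carries only its hydrogen. On the cyclohexyl azide, N2 carries the cyclohexyl ring, N1 stands in the middle of the azide, and N7 stands at its end with no group on it. As drawn, the step is a cycloaddition of an azide to a terminal alkyne that gives the 1,4-triazole. Which bonds have to form? C8-N2 forms and C3-N7 forms. The product holds a new five-membered ring.

What would you expect from the structures? The forecaster saw the structures, the changing bonds, the method and what was asked, but no number. The forecaster reasoned that the barrier should reflect strong bending of the azide and lost linearity in the alkyne. It expected the stabilisation of the new ring to be felt only late. The forecaster thought that the aryl group should stabilise the transition state slightly through conjugation with the alkyne. The forecaster reasoned that a strongly exothermic step should keep both forming bonds long at the saddle point. The forecaster argued that the terminal carbon C8 could approach N2 closely. It argued that the azide's highest occupied orbital should have a large coefficient at N2. It expected the aryl group at C3 to stabilise charge and partial radical character there. It expected C8-N2 to be the shorter bond and C3-N7 the longer one. OrbMol v2 (a neural network potential) produced geometries and energies. The potential approximates ωB97M-V with def2-TZVPD. Geometries and energies both carry a correction from a small network taught on like steps at the potential's target DFT level.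

Now look at the saddle point. How far apart are the reacting atoms there? The computed structure shows C8-N2 of length 2.09 Å and C3-N7 at 2.22 Å at the saddle point. The forecast of 2.05 Å for C8-N2 came out 0.04 Å too short. At the aryl-bearing carbon, the guess of 2.20 Å for C3-N7 turned out 0.02 Å too short.

What do these bonds look like electronically? GFN2-xTB yielded charges and Wiberg bond orders. For the two forming bonds the calculation finds a C8-N2 bond order of 0.27 in the transition state and a C3-N7 bond order of 0.23. The alkyne and azide bonds show a C8-C3 bond order of 2.54, an N2-N1 bond order of 1.46 and an N1-N7 bond order of 2.11.

How high is the climb? The measure is gas-phase electronic energy, from the two partners' complex. The computed step has an activation barrier of 24.5 kcal/mol. The blind guess of 23.0 kcal/mol for the barrier proved 1.5 kcal/mol too low. The barrier starts from one conformer and arrangement of the partners, and a lower one may exist.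

What lies beyond the barrier? In the product you find C8-N2 at 1.35 Å in the path's last minimum and C3-N7 at 1.36 Å in the path's last minimum. The step comes out with an energy change of -69.7 kcal/mol, between the minima at either end.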